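What actually changes between the two molecules of this step, atom by atom?

The groups around the reacting atoms can be read off the drawing, `COC(=O)C[C:7](=[CH2:5])[CH2:6][O:1][C:8](OC)=[S:9]>>COC(=O)C[C:7]([CH2:5][S:9][C:8](OC)=[O:1])=[CH2:6]`. The step drawn here, read from left to right, is a [3,3] rearrangement of an O-allylic thiono compound to the S-allylic thiolo compound, drawn as one step. The two molecules are isomers. On the left, C8 carries a methoxy group, a single bond to O1 and a double bond to S9. O1 links C8 to the methylene carbon C6, and C6 is joined to C7. C7 bears the terminal methylene C5 through a double bond, and its remaining substituent is a methylene group that carries a methyl ester. On the right, C8 is a carbonyl carbon bearing the methoxy group and S9, and S9 leads on to C5, a methylene carbon attached to C7. C6 is the terminal methylene on this side. The new bond on the right is S9-C5, and O1-C6 breaks. At the thiono end, C8-O1 rises to a double bond and S9-C8 drops to a single bond. In the allylic part, C6-C7 rises to a double bond and C7-C5 drops to a single bond.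

The geometries come from B3LYP-D3(BJ)/def2-SVP and stay the same at both levels; electronic energies in the gas phase are used throughout; by reaction energy is meant the difference between the reactant and the product, each at its lowest located minimum. For this step the calculation gives a reaction energy of -15.1 kcal/mol at B3LYP-D3(BJ)/def2-SVP and of -16.5 kcal/mol at ωB97M-V/def2-TZVP; that is a shift of -1.4 kcal/mol. For this class (344 counted steps), the median shift is -1.3 kcal/mol, with eight of ten between -1.9 kcal/mol and -0.8 kcal/mol; this step, one of those counted, lies inside that span. For a further step of this class, its reaction energy at B3LYP-D3(BJ)/def2-SVP less 1.3 kcal/mol stands for the one at ωB97M-V/def2-TZVP, usually to within 0.6 kcal/mol, as far as that span reaches from the median; what the margin covers is the shift's spread among the counted steps, not the error of either level. This step by the rule: -15.1 kcal/mol less 1.3 kcal/mol comes to -16.4 kcal/mol; the calculation at ωB97M-V/def2-TZVP has -16.5 kcal/mol, 0.1 kcal/mol away, inside the margin.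

How often such an estimate holds was counted on some computed cases of the class; for further cases it may hold less often.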